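`CC(=O)[C:6](C)=[N+:1]=[N-:9].N#CC[C:7]#[CH:3]>>CC(=O)[C@@:6]1(C)[N:1]=[N:9][CH:3]=[C:7]1CC#N`

`CC(=O)[C:6](C)=[N+:1]=[N-:9].COC(=O)C[C:7]#[CH:3]>>COC(=O)C[C:7]1=[CH:3][N:9]=[N:1][C@:6]1(C)C(C)=O`

Taken from left to right as drawn, the one reaction is a 1,3-dipolar cycloaddition of a diazo compound to an alkyne and so is the other.

Both reactions have the same diazo compound on the left-hand side: C6 carries a methyl group and an acetyl group and is doubly bonded to N1, and N1 is doubly bonded to the terminal N9, with a positive formal charge on N1 and a negative one on N9. Its partner is a terminal alkyne with the triple bond C7-C3, where C3 carries hydrogen and C7 carries the group that varies. In the cyanomethyl member that group is a methylene carbon bearing a cyano group; in the (methoxycarbonyl)methyl member it is a methylene carbon bearing a methyl ester group. The right-hand side of each reaction is one neutral molecule with a five-membered ring. The ring runs through C6, N1, N9, C3 and C7 and back to C6. The right-hand side has two bonds that the left-hand side lacks: C6-C7 and N9-C3. C6-N1 drops to a single bond and C7-C3 drops to a double bond; no pair of atoms is left unbonded, and the two formal charges are absent on the right. The changed group stands directly on C7, an atom whose bonds change, on both sides: on an alkyne carbon at the left and on a ring carbon at the right.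

Which member has the lower, that is the more negative, reaction energy is said only for differences above 1.0 kcal/mol; reactants and products keep the structures optimised at B3LYP-D3(BJ)/def2-SVP, at whichever level their energy is computed; a reaction energy is, for both members, the difference between the separate, relaxed molecules of the two sides, left-hand side subtracted from right-hand side; the four reaction energies are electronic energies, computed for the gas phase. At B3LYP/def2-SVP the reaction energy of the cyanomethyl member is -41.4 kcal/mol and that of the (methoxycarbonyl)methyl member -39.5 kcal/mol: a difference of 1.9 kcal/mol, and the cyanomethyl member lies lower. The cyanomethyl member's reaction energy at B3LYP-D3(BJ)/def2-SVP amounts to -49.7 kcal/mol, the (methoxycarbonyl)methyl member's to -50.5 kcal/mol; with a difference of 0.8 kcal/mol no lower member is named. The difference, the (methoxycarbonyl)methyl member's reaction energy less the cyanomethyl member's, is what a formal exchange would cost or give: the (methoxycarbonyl)methyl member's reaction forwards together with the cyanomethyl member's backwards. The step from B3LYP/def2-SVP to B3LYP-D3(BJ)/def2-SVP changes the reaction energy of the cyanomethyl member by -8.3 kcal/mol and that of the (methoxycarbonyl)methyl member by -11.0 kcal/mol: the difference goes from +1.9 kcal/mol to -0.8 kcal/mol, a change of 2.7 kcal/mol. In this class, where 329 pairs of 315 reactions are counted, 0.7 kcal/mol is the median size of a difference's change, 6.8 kcal/mol that of a reaction energy's shift; in eight pairs out of ten the change is 1.7 kcal/mol or less; a lower member can be named at B3LYP/def2-SVP in 241 pairs: at B3LYP-D3(BJ)/def2-SVP the same member is lower in 218, the other in 5, and the call is too close in 18; that count includes this pair. Looking ahead to the next pair of this class, take the difference as it stands at B3LYP/def2-SVP and use that value at B3LYP-D3(BJ)/def2-SVP: eight pairs out of ten stay within 1.7 kcal/mol; the lower member stays the lower in 218 of 241 pairs that can be ranked; for a single reaction energy the median shift is 6.8 kcal/mol, two times the difference's 0.7 kcal/mol or more; the accuracy of either level is not what these counts test. This pair: a change of 2.7 kcal/mol in the difference, outside the 1.7 kcal/mol that covers eight pairs in ten; at B3LYP/def2-SVP the lower reaction energy belongs to the cyanomethyl member; at B3LYP-D3(BJ)/def2-SVP the call is too close.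

How often such an estimate holds was counted on some computed cases of the class; for further cases it may hold less often.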